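Let us begin at the fork. Here are the starting structures for today: the diene `c1csc(/[CH:9]=[CH:6]/[CH:2]=[CH2:4])c1` and its partner `COC(=O)[CH:8]=[CH2:1]`. What can you read off them? The diene has a methylene end at C4, and its other end, C9, carries the thiophene ring. The partner has the ester group on C8 and a methylene end at C1. Each end of the diene must find a carbon of the partner, and you can pair them in two ways.

On the meta paths, C4-C8 and C9-C1 form, as drawn here: `c1csc(/[CH:9]=[CH:6]/[CH:2]=[CH2:4])c1.COC(=O)[CH:8]=[CH2:1]>>COC(=O)[C@H:8]1[CH2:4][CH:2]=[CH:6][C@@H:9](c2cccs2)[CH2:1]1`. On the ortho paths, C4-C1 and C9-C8 form, as drawn here: `c1csc(/[CH:9]=[CH:6]/[CH:2]=[CH2:4])c1.COC(=O)[CH:8]=[CH2:1]>>COC(=O)[C@H:8]1[C@@H:9](c2cccs2)[CH:6]=[CH:2][CH2:4][CH2:1]1`. Each pairing then comes in two forms, endo and exo. Those names tell you whether the methoxycarbonyl group on the dienophile points towards the diene's two inner carbons or away from them. That gives four paths from one pair of molecules. In the drawn products, C2-C6 rises to a double bond, while C4-C2, C6-C9 and C8-C1 drop to single bonds. At each transition state, the reacting atoms form a ring of six atoms.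

Three questions are open. How far has each new bond come at each transition state? How high is each barrier? Do the two new bonds keep pace with each other?

You need a yardstick for the first question: bond orders are Wiberg bond orders in the IAO basis, at B3LYP-D3(BJ)/def2-SVP. Start with the endo meta path. C4-C8 stands at 34% of its change in bond order at the transition state of the endo meta path, and C9-C1 stands at 39% of its change in bond order. Is one of the pair in front here? At the transition state of the endo meta path, C9-C1 and C4-C8 are about equally far along.

Now cross the fork to the exo ortho path. C4-C1 stands at 47% of its change in bond order at the transition state of the exo ortho path, and C9-C8 stands at 21% of its change in bond order. Which of the two has come further? At the transition state of the exo ortho path, C9-C8 is less advanced than C4-C1.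

The endo ortho path makes the same pair of bonds. C4-C1 stands at 48% of its change in bond order at the transition state of the endo ortho path, and C9-C8 stands at 22% of its change in bond order. And the comparison on this path? C4-C1 is further along than C9-C8 at the transition state of the endo ortho path.

That leaves the exo meta path. C4-C8 stands at 35% of its change in bond order at the transition state of the exo meta path, and C9-C1 stands at 39% of its change in bond order. Taking the pair as a unit, on average the two forming bonds stand at 37% of their change in bond order.

Now to the energies: here the level is ωB97M-V/def2-TZVP//B3LYP-D3(BJ)/def2-SVP in the gas phase, energies are told in electronic energy and a barrier is measured from the separated molecules, save where something else is named. How do the four paths line up? In rising order of the barrier in electronic energy above the separated molecules at ωB97M-V/def2-TZVP//B3LYP-D3(BJ)/def2-SVP in the gas phase: the endo ortho path, 15.1 kcal/mol, and the exo ortho path, 15.4 kcal/mol, about the same; the endo meta path, 17.3 kcal/mol, and the exo meta path, 17.3 kcal/mol, about the same. Look closely at the two ortho paths: the barrier in electronic energy above the separated molecules at ωB97M-V/def2-TZVP//B3LYP-D3(BJ)/def2-SVP in the gas phase of the exo ortho path and that of the endo ortho path lie 0.3 kcal/mol apart, which counts as about the same. Can you name one of them over the other? The endo ortho path and the exo ortho path lie too close to name a winner. Now look across the fork: the barrier in electronic energy above the separated molecules at ωB97M-V/def2-TZVP//B3LYP-D3(BJ)/def2-SVP in the gas phase of the endo ortho path lies 2.2 kcal/mol below that of the endo meta path. On the exo side of the meta pairing, the barrier in electronic energy above the separated molecules at ωB97M-V/def2-TZVP//B3LYP-D3(BJ)/def2-SVP in the gas phase of the endo ortho path lies 2.2 kcal/mol below that of the exo meta path.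

What sets the transition states apart? Ask how well the two new bonds keep pace, a quantity called synchronicity. In rising order of the synchronicity at the transition state: the endo ortho path, 0.62, and the exo ortho path, 0.62, about the same; the endo meta path, 0.94, and the exo meta path, 0.94, about the same. And where on the path do these saddle points stand? The transition state is early in all four paths.

Now turn to the products, each a six-membered ring. The endo meta path ends in `COC(=O)[C@H]1CC=C[C@@H](c2cccs2)C1`, with a reaction energy on the endo meta path of -44.2 kcal/mol in electronic energy between the separate, relaxed molecules of the two sides at ωB97M-V/def2-TZVP//B3LYP-D3(BJ)/def2-SVP in the gas phase. The exo ortho path ends in `COC(=O)[C@@H]1CCC=C[C@H]1c1cccs1`, with a reaction energy on the exo ortho path of -43.8 kcal/mol in electronic energy between the separate, relaxed molecules of the two sides at ωB97M-V/def2-TZVP//B3LYP-D3(BJ)/def2-SVP in the gas phase. The endo ortho path ends in `COC(=O)[C@@H]1CCC=C[C@@H]1c1cccs1`, with a reaction energy on the endo ortho path of -43.4 kcal/mol in electronic energy between the separate, relaxed molecules of the two sides at ωB97M-V/def2-TZVP//B3LYP-D3(BJ)/def2-SVP in the gas phase. The exo meta path ends in `COC(=O)[C@H]1CC=C[C@H](c2cccs2)C1`, with a reaction energy on the exo meta path of -42.9 kcal/mol in electronic energy between the separate, relaxed molecules of the two sides at ωB97M-V/def2-TZVP//B3LYP-D3(BJ)/def2-SVP in the gas phase.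

One more view of the four saddle points comes from the method that built their geometries. Take the meta pairing: the calculation shows a barrier on the endo meta path of 11.6 kcal/mol in electronic energy above the separated molecules at B3LYP-D3(BJ)/def2-SVP in the gas phase. Beside it stands a barrier on the exo meta path of 11.9 kcal/mol in electronic energy above the separated molecules at B3LYP-D3(BJ)/def2-SVP in the gas phase. For the ortho pairing, you have a barrier on the endo ortho path of 6.9 kcal/mol in electronic energy above the separated molecules at B3LYP-D3(BJ)/def2-SVP in the gas phase. And beside that stands a barrier on the exo ortho path of 7.7 kcal/mol in electronic energy above the separated molecules at B3LYP-D3(BJ)/def2-SVP in the gas phase.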